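The groups on the reacting atoms can be read directly from the drawn reaction, `COC(=O)[N:8]=[N+:9]=[N-:2].CS(=O)(=O)[C:1](C)=[CH2:6]>>COC(=O)[N:8]1[N:9]=[N:2][C@@:1](C)(S(C)(=O)=O)[CH2:6]1`. In the azide, methyl azidoformate, N8 stands at one end of the three-nitrogen chain and carries a methoxycarbonyl group through its carbonyl carbon. N9, at the centre of the chain, has a formal positive charge, and N2, at the far end, has a formal negative charge and carries no substituent. The partner is an alkene whose double bond joins C1 to C6. C1 carries a methyl group and a methylsulfonyl group, the latter attached through sulfur, while C6 is an unsubstituted methylene end.

Each end of the nitrogen chain meets one alkene carbon: N8-C6 forms and N2-C1 forms. C6-C1 drops to a single bond, and N8-N9 drops to a single bond. What is new in the product is a five-membered ring containing the three nitrogens and both alkene carbons, with a double bond between N9 and N2. C1 is now a ring carbon with four different neighbours, drawn in one configuration, and C6 is a ring methylene.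

Of this reaction's class 35 reactions are computed by us and summarised on a card (the numbers of one class's reactions, counted together); each is, as drawn, a 1,3-dipolar cycloaddition of an azide to an alkene; all of them pair an azide with 1,1-dicyanoethene or a 1,1-disubstituted alkene; for each the path counted is the one that bonds the substituted carbon of the alkene to the terminal nitrogen of the azide. Measured from the separated molecules, every barrier here is an electronic energy at ωB97M-V/def2-TZVP//B3LYP-D3(BJ)/def2-SVP in the gas phase. The barriers on the card centre on a median of 17.1 kcal/mol and, for eight of ten, stay between 15.1 kcal/mol and 22.0 kcal/mol. Estimating each member by the median of all the others gives a mean absolute error of 2.6 kcal/mol, and 51% of the members come out within two kcal/mol. Left out in its turn, this reaction is given 16.9 kcal/mol. 20.1 kcal/mol is the barrier from this reaction's own calculation. This reaction's barrier falls inside the span of eight of ten of the card's barriers. The estimate stands 3.2 kcal/mol too low, which is larger than the 2.6 kcal/mol that the card errs by on the mean. At the saddle point, N8-C6 spans 1.92 Å to 2.16 Å over the card's middle eight tenths, is estimated at 2.04 Å and calculated at 2.13 Å; N2-C1 spans 2.17 Å to 2.38 Å over the card's middle eight tenths, is estimated at 2.27 Å and calculated at 2.24 Å. N2-C1 is the longer of the two forming bonds in the card's estimate and in the calculation alike.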